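On the board we have `C/[C:7](=[CH:3]/[C:5](c1ccco1)=[O:2])[O:9][CH:4]=O>>C[C:7](/[CH:3]=[C:5](/c1ccco1)[O:2][CH:4]=O)=[O:9]`, and we start with the bonds that must be made and broken: O2-C4 forms and O9-C4 breaks. C4 is the formyl carbon, and it passes from O9 to O2. Along the chain between those two oxygens, C5-C3 rises to a double bond, C7-O9 rises to a double bond, O2-C5 drops to a single bond and C3-C7 drops to a single bond. The furan ring stays on C5 and the methyl group stays on C7.

The step drawn here, read from left to right, is a 1,5-shift of an acyl group between the two oxygens of an enol ester of a 1,3-dicarbonyl compound.

We locate the saddle point and the minima on both sides at B3LYP-D3(BJ)/def2-SVP, and every other level we use is a single point on those geometries. That leaves two questions open. How high is the barrier for carrying C4 from O9 to O2? And how far does that number differ from level to level?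

Let us fix our conventions: barriers are counted from the reactant at its lowest located minimum; unless something else is named they are given in electronic energy, in the gas phase, at B3LYP-D3(BJ)/def2-SVP. The calculation gives a barrier of 10.8 kcal/mol in electronic energy above the reactant at its lowest located minimum at B3LYP-D3(BJ)/def2-SVP in the gas phase. And what separates the two sides of the step? For that we have a reaction energy in electronic energy between the separate, relaxed molecules of the two sides at B3LYP-D3(BJ)/def2-SVP in the gas phase that comes to 0.2 kcal/mol.

We turn to the same structures once more. The saddle point here comes out with a barrier of 10.4 kcal/mol in electronic energy above the reactant at its lowest located minimum at B3LYP-D3(BJ)/def2-TZVP//B3LYP-D3(BJ)/def2-SVP in the gas phase. Between the two sides we find a reaction energy in electronic energy between the separate, relaxed molecules of the two sides at B3LYP-D3(BJ)/def2-TZVP//B3LYP-D3(BJ)/def2-SVP in the gas phase that comes to 0.0 kcal/mol. How far is that barrier from where we began? In electronic energy in the gas phase, the change from B3LYP-D3(BJ)/def2-SVP to B3LYP-D3(BJ)/def2-TZVP//B3LYP-D3(BJ)/def2-SVP moves the barrier, counted from the reactant at its lowest located minimum, by 0.4 kcal/mol, which counts as about the same.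

We go back to the same structures. On them we get a barrier of 12.6 kcal/mol in electronic energy above the reactant at its lowest located minimum at ωB97X-D/6-311+G(d,p)//B3LYP-D3(BJ)/def2-SVP in the gas phase. For the two sides they yield a reaction energy in electronic energy between the separate, relaxed molecules of the two sides at ωB97X-D/6-311+G(d,p)//B3LYP-D3(BJ)/def2-SVP in the gas phase that comes to 0.6 kcal/mol. And the distance from our starting number? In electronic energy in the gas phase, the change from B3LYP-D3(BJ)/def2-SVP to ωB97X-D/6-311+G(d,p)//B3LYP-D3(BJ)/def2-SVP raises the barrier, counted from the reactant at its lowest located minimum, by 1.9 kcal/mol.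

One more pass over those structures remains. The answer for the saddle point is a barrier of 12.5 kcal/mol in electronic energy above the reactant at its lowest located minimum at ωB97X-D/def2-TZVP//B3LYP-D3(BJ)/def2-SVP in the gas phase. The two sides stand apart by a reaction energy in electronic energy between the separate, relaxed molecules of the two sides at ωB97X-D/def2-TZVP//B3LYP-D3(BJ)/def2-SVP in the gas phase that comes to 0.4 kcal/mol. One last look back at where we began: in electronic energy in the gas phase, the change from B3LYP-D3(BJ)/def2-SVP to ωB97X-D/def2-TZVP//B3LYP-D3(BJ)/def2-SVP raises the barrier, counted from the reactant at its lowest located minimum, by 1.8 kcal/mol.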